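Two paths leave from the same ring and arrive at the same pair of molecules, and the first thing to establish is what actually differs between them. The exo path starts from `COC[C:3]1=[C:5](C)[CH2:1][S@:6](=O)[O:2][CH2:9]1`, and the endo path starts from `COC[C:3]1=[C:5](C)[CH2:1][S@@:6](=O)[O:2][CH2:9]1`. The two drawings have the same atoms and the same connections, and they part only in the stereo mark at S6. They are mirror images, and the hand drawn is arbitrary: either enantiomer can take either path. Going round the ring, we meet C1, S6, O2, C9, C3 and C5, six atoms in all. A double bond joins C3 and C5, C5 carries a methyl group, C3 carries a methoxymethyl group, and S6 bears a second oxygen outside the ring.

What has to happen to this ring? The exo path as drawn is `COC[C:3]1=[C:5](C)[CH2:1][S@:6](=O)[O:2][CH2:9]1>>COC[C:3]([C:5](C)=[CH2:1])=[CH2:9].O=[S:6]=[O:2]`. Its products are the diene `[CH2:1]=[C:5](C)[C:3](=[CH2:9])COC` and the small molecule `O=[S:6]=[O:2]`, and the endo path ends in the same two. Two bonds break, C1-S6 and C9-O2. C1-C5 rises to a double bond, C3-C9 rises to a double bond, and O2-S6 rises to a double bond. C5-C3 drops to a single bond. The list of bonds is the same for both paths, which leaves the names as the fork: one transition state is exo, the other endo. In each of them the reacting atoms form a ring of six atoms.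

Three things remain open. Where on the path does each saddle point lie? How high is each one? And does anything at the two saddle points tell them apart?

Talk of progress along a path needs a yardstick, and here the charges are IAO charges and the bond orders are of Wiberg's kind, in the IAO basis, at B3LYP-D3(BJ)/def2-SVP. On the position of the saddle points, the transition state is central in both paths.

That settles the place and leaves the height open. For the energies that answer this question, unless something else is named, barriers are counted from the reactant at its lowest located minimum and given in electronic energy, in the gas phase, at ωB97M-V/def2-TZVP//B3LYP-D3(BJ)/def2-SVP. Set side by side, from the exo path to the endo path the barrier in electronic energy above the reactant at its lowest located minimum at ωB97M-V/def2-TZVP//B3LYP-D3(BJ)/def2-SVP in the gas phase goes down by 3.2 kcal/mol, from 26.7 kcal/mol to 23.5 kcal/mol. Which path does that gap single out? The endo path is favoured over the exo path, of the paths computed.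

A sceptic now wants to know where the gap sits, and the end of the path is the obvious place to check. Do the two reactions differ in their overall energy? The reaction energy in electronic energy between the separate, relaxed molecules of the two sides at ωB97M-V/def2-TZVP//B3LYP-D3(BJ)/def2-SVP in the gas phase on the exo path, 10.0 kcal/mol, and that on the endo path, 10.0 kcal/mol, are about the same.

Next come the saddle points themselves. Do the two breaking bonds differ in how far they have come, and do the atoms around them differ in charge? The two paths are about the same in the share of its change in bond order that C1-S6 has made, the share of its change in bond order that C9-O2 has made, the charge on C1, the charge on C9, the charge on O2 and the charge on S6, all at the transition state.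

One check is left, and it concerns the method. The geometries come from a second method, which has its own pair of barriers, and the reader can lay that pair beside the first: the barrier in electronic energy above the reactant at its lowest located minimum at B3LYP-D3(BJ)/def2-SVP in the gas phase on the endo path, 20.1 kcal/mol, is lower than that on the exo path, 22.4 kcal/mol.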